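Question: for the fragmentation `C=[CH:9][CH:1](N)[CH2:8][NH:6]C>>N[CH:1]=[CH2:8].C=[CH:9][NH:6]C`, what did a reader of the bare structures foresee for the barrier, for the two bonds to nitrogen and for the place of the transition state, and what does the calculation give?

The forecaster thought of a four-centre exchange on seeing the structures. The reactant `C=[CH:9][CH:1](N)[CH2:8][NH:6]C` is an open chain. In it N6 is bonded to C8, C8 to C1, and C1 to C9, which is the inner carbon of the vinyl group. C1 bears the amino group and N6 bears a methyl group. On the way to `N[CH:1]=[CH2:8]` and `C=[CH:9][NH:6]C`, N6-C9 forms, C1-C9 breaks, C8-N6 breaks, and C1-C8 rises to a double bond. The reacting atoms N6, C8, C1 and C9 form a ring of four atoms at the transition state.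

The forecaster reasoned that a thermal exchange of sigma bonds in so small a ring would be disfavoured by orbital symmetry. It reasoned that the amino group on C1 could ease the cleavage next to it, and that the methyl group on N6 should make the nitrogen a readier partner for C9. The forecaster judged that these aids would be limited. Two enamines as products were expected to leave the reaction without much driving force, which in the forecaster's view would do little for the barrier. The barrier was therefore expected to lie above that of an allowed pericyclic step, in the range that the forecaster thought proper to four-centre rearrangements.

For the geometry, the forecaster pictured the nitrogen bridging C8 and C9 in an almost symmetric array. Both bonds to nitrogen should then be partial bonds of the stretched kind. The forecaster assumed that the cleavage between the carbons would trail slightly, so the breaking bond to nitrogen was expected to be somewhat shorter than the forming one. With all bonds midway and no thermodynamic pull, the forecaster concluded that the transition state should be central.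

Now the calculation, beginning with the geometry of the ring. In the reactant minimum the structure has C8-N6 at 1.45 Å at the reactant end of the path and C1-C9 at 1.50 Å. At the saddle point the optimised structure shows N6-C9 at 1.50 Å at the transition state. On this forming bond, the forecast of 2.05 Å for N6-C9 came out 0.55 Å too long. The other bond to nitrogen appears as C8-N6 at 1.65 Å. The forecast of 1.95 Å for C8-N6 came out 0.30 Å too long. The guess that the breaking bond to nitrogen would be shorter than the forming one did not hold. The third side of the ring is C1-C9 at 2.21 Å.

How far has each bond come? As a convention, bond orders are Wiberg bond orders in the IAO basis and charges are IAO charges, at B3LYP-D3(BJ)/def2-SVP. For the new bond, N6-C9 has covered 77% of the way to its product bond order at the transition state. For the cleavage between the carbons, C1-C9 has covered 66% of the way to its product bond order, and for the departing nitrogen, C8-N6 has covered 31% of the way to its product bond order. The guess that the cleavage between the carbons would trail held against N6-C9, but not against C8-N6. The fourth side of the ring is C1-C8 with a bond order of 1.16. Along the whole course, the path runs in one stage, and along the path C8-N6 lags behind N6-C9. Over the set, on average the three forming and breaking bonds stand at 58% of their change in bond order at the transition state. As to where the saddle point lies, the blind forecast that the transition state would be central holds: the saddle point is central.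

The charges can be followed on two atoms. Nitrogen goes from N6 with a charge of -0.40 e at the reactant end of the path to N6 with a charge of -0.13 e at the transition state. The carbon with the amino group goes from C1 with a charge of 0.00 e at the reactant end of the path to C1 with a charge of -0.27 e at the transition state.

What remains is the energy. Throughout, energies are given in electronic energy at M06-2X/def2-TZVP//B3LYP-D3(BJ)/def2-SVP in the gas phase, unless something else is named, and a barrier is counted from the minimum at the reactant end of the path. Between reactant and the pair of enamines the computation yields a reaction energy of 8.4 kcal/mol in electronic energy between the minima at the two ends of the path at M06-2X/def2-TZVP//B3LYP-D3(BJ)/def2-SVP in the gas phase. For the height of the saddle point, keeping the structures of the saddle point and of the minima on both sides as B3LYP-D3(BJ)/def2-SVP gave them, the barrier in electronic energy above the minimum at the reactant end of the path in the gas phase is 75.1 kcal/mol at B3LYP-D3(BJ)/def2-SVP, 79.2 kcal/mol at ωB97M-V/def2-TZVP and 78.1 kcal/mol at M06-2X/def2-TZVP. Regarding that height, the blind forecast of 58.0 kcal/mol for the barrier in electronic energy above the minimum at the reactant end of the path at M06-2X/def2-TZVP//B3LYP-D3(BJ)/def2-SVP in the gas phase came out 20.1 kcal/mol too low.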